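Before I think about energies, I want to see who sits where in `C[C:2]([CH3:9])=[CH:6][C-:4](C)[N+:5]#[C:1]C1CCC1>>C[C:2](=[CH2:9])/[CH:6]=[C:4](C)\[N:5]=[CH:1]\C1CCC1`. C1, the nitrile carbon, carries a cyclobutyl group and is triply joined to N5, which bears the formal plus charge. Next along is C4, with a methyl group and the formal minus charge. C4 is joined to C6, a carbon with one hydrogen, and C6 is double-bonded to C2. C2 holds two methyl groups, and one of them, C9, carries H9, the hydrogen that has to travel.

As drawn, from left to right, this step is a [1,6] shift of hydrogen from a methyl group, cis to the dipole on the far carbon of the vinyl group, to the nitrile carbon of a C-vinyl nitrile ylide, giving a 2-azatriene. Reading the two structures against each other, H9-C9 breaks and H9-C1 forms. C9-C2 rises to a double bond, C6-C4 rises to a double bond, C2-C6 drops to a single bond, and C1-N5 drops from a triple to a double bond.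

The saddle point and the minima on both sides were optimised at B3LYP-D3(BJ)/def2-SVP. The other two levels are single points on those structures. As a chemist who plans around a barrier, I have two plain questions. How high is the barrier for this hydrogen move at each level, and how far apart do the levels put it?

Unless something else is named, an energy here is an electronic energy at B3LYP-D3(BJ)/def2-SVP in the gas phase and a barrier is counted from the reactant at its lowest located minimum. The transfer of H9 from C9 to C1 faces a barrier of 11.4 kcal/mol above the reactant at its lowest located minimum, in electronic energy at B3LYP-D3(BJ)/def2-SVP in the gas phase. The single point that keeps the functional and swaps the basis set assigns the step a barrier of 11.8 kcal/mol above the reactant at its lowest located minimum, in electronic energy at B3LYP-D3(BJ)/6-31G(d)//B3LYP-D3(BJ)/def2-SVP in the gas phase. The single point with a new functional and a new basis set assigns it a barrier of 13.4 kcal/mol above the reactant at its lowest located minimum, in electronic energy at ωB97X-D/6-311+G(d,p)//B3LYP-D3(BJ)/def2-SVP in the gas phase.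

Both formal charges are gone in the drawn product, `C=C(C)/C=C(C)\N=C\C1CCC1`. How does that product stand against the reactant, `CC(C)=C[C-](C)[N+]#CC1CCC1`? The optimised structures come with a reaction energy of -22.2 kcal/mol between the reactant and the product, each at its lowest located minimum, in electronic energy at B3LYP-D3(BJ)/def2-SVP in the gas phase. The first single point assigns the step a reaction energy of -23.4 kcal/mol between the reactant and the product, each at its lowest located minimum, in electronic energy at B3LYP-D3(BJ)/6-31G(d)//B3LYP-D3(BJ)/def2-SVP in the gas phase. The second single point assigns it a reaction energy of -23.8 kcal/mol between the reactant and the product, each at its lowest located minimum, in electronic energy at ωB97X-D/6-311+G(d,p)//B3LYP-D3(BJ)/def2-SVP in the gas phase.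

What separates each single-point barrier from the barrier at the level of the geometry? For the first single point, in electronic energy in the gas phase, the change from B3LYP-D3(BJ)/def2-SVP to B3LYP-D3(BJ)/6-31G(d)//B3LYP-D3(BJ)/def2-SVP moves the barrier, counted from the reactant at its lowest located minimum, by 0.4 kcal/mol: the two values count as about the same. For the second, in electronic energy in the gas phase, the change from B3LYP-D3(BJ)/def2-SVP to ωB97X-D/6-311+G(d,p)//B3LYP-D3(BJ)/def2-SVP raises the barrier, counted from the reactant at its lowest located minimum, by 2.0 kcal/mol.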